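How far along its path does the saddle point lie when this azomethine imine meets methyl vinyl selenide, and how does the step stand among its like?

Look at which groups sit on or next to the reacting atoms in `COC(=O)[N-:2][N+:4](C)=[CH2:8].C[Se][CH:6]=[CH2:5]>>COC(=O)[N:2]1[N:4](C)[CH2:8][C@@H:6]([Se]C)[CH2:5]1`. The step drawn here, read from left to right, is a 1,3-dipolar cycloaddition of an azomethine imine to an alkene.

Take the azomethine imine `[CH2:8]=[N+:4](C)[N-:2]C(=O)OC` atom by atom. N2 carries the formal negative charge and a methoxycarbonyl group: a carbonyl carbon stands directly on this nitrogen, and that carbon also carries a methoxy group. N4, its neighbour, carries the formal positive charge and a methyl group. C8 is a methylene end with two hydrogens, doubly bonded to N4. The reacting chain of this molecule is N2, N4 and C8, with N2 and C8 as its two ends.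

The other molecule, methyl vinyl selenide `[CH2:5]=[CH:6][Se]C`, brings the two carbons of its double bond. C5 is a methylene end with two hydrogens. C6 carries one hydrogen and a selenium atom, and that selenium carries a methyl group.

Now the bonds. C8-C6 forms: the methylene end of the azomethine imine joins the selenium-bearing carbon. N2-C5 forms: the nitrogen with the methoxycarbonyl group joins the methylene end of the selenide. C8-N4 drops to a single bond, and C6-C5 drops to a single bond.

Read round the product `COC(=O)[N:2]1[CH2:5][C@H:6]([Se]C)[CH2:8][N:4]1C`: from N2 to N4, on to C8, then C6, then C5, and back to N2. The drawn product has a five-membered ring and no formal charges. N2 keeps its methoxycarbonyl group, N4 its methyl group, and C6 its selenium atom with the methyl group on it. C6 is drawn with a defined configuration.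

The saddle point of this step has the exo shape. The path was traced from that saddle point down to both ends, and that gives us what you asked for.

At B3LYP-D3(BJ)/def2-SVP in the gas phase: electronic energies, counted from the complex of the two partners; a bond's progress is the share made of its change in Wiberg bond order between the path's two ends. The barrier comes to 13.6 kcal/mol, the reaction energy to -37.2 kcal/mol. At the saddle point C8-C6 measures 2.28 Å (bond order 0.34) and N2-C5 measures 2.19 Å (bond order 0.31). 34%: so far, on the mean, the two forming bonds have come at the saddle point; over 120 steps of the class, computed alike, the median is 31%, and the middle eight tenths run from 27% to 34%: this step lies at the upper edge of that span, within a point of its end. Cut in two at their median reaction energy, -37.5 kcal/mol, these steps stand so: the more downhill half has its saddle points at a median of 31%, the other half at 32%: within a point of each other: in this class the two halves do not part; this step is of the less downhill half. Three classes computed alike, in the order of their median reaction energies, each with that median and with the median of how far the bonds have come at its saddle points: this step's own class, 120 steps: -37.5 kcal/mol, 31%; 299 steps of the kind a 1,3-dipolar cycloaddition of a sulfine (a thiocarbonyl oxide) to an alkene: -30.6 kcal/mol, 37%; 333 steps of the kind a cheletropic loss of carbon monoxide from a cyclic ketone to a diene: +28.4 kcal/mol, 58%. In this step's class the bonds have come within 4 points of the class's median in eight of ten or more of the steps: so much to allow for on a next step of the class. At the more reliable ωB97M-V/def2-TZVP the median reaction energy for the 1,3-dipolar cycloaddition of a sulfine to an alkene would be about -27 kcal/mol in place of -30.6 kcal/mol.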